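Here is the reaction on the board today: `CO[B:6](OC)[CH2:5]/[CH:8]=[CH:1]/Cl.FC[CH:3]=[O:7]>>CO[B:6](OC)[O:7][C@@H:3](CF)[C@H:1](Cl)[CH:8]=[CH2:5]`. Two bonds have to be made, C1-C3 and B6-O7, and one has to be broken, C5-B6. Where do these bonds sit? C5-B6 joins the boron atom to the methylene end of the three-carbon chain in the boron compound `CO[B:6]([CH2:5]/[CH:8]=[CH:1]/Cl)OC`. The same boron carries two methoxy groups, and they stay on it from start to finish. C1 is the other end of that chain, the alkene carbon that bears the chlorine, and C8 is the carbon between C1 and C5. Now turn to the aldehyde `[O:7]=[CH:3]CF`. C3 and O7 are the carbon and the oxygen of its aldehyde group, and C3 also bears the fluoromethyl group.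

What becomes of the double bonds? C1-C8 drops to a single bond and C8-C5 rises to a double bond, so the alkene ends up at the end of the chain, as a vinyl group on C1. O7-C3 drops to a single bond as well. All of this happens in the same step, and you get `[CH2:5]=[CH:8][C@@H:1](Cl)[C@H:3](CF)[O:7][B:6](OC)OC`. Count the neighbours of boron: the reactant gives it two oxygens and one carbon, and the product gives it three oxygens. C1 keeps its chlorine and now has C3 as a neighbour.

How are the reacting atoms joined at the transition state? Follow the loop with me: B6, C5, C8, C1, C3, O7, and back to B6. At the saddle point these atoms form a ring of six atoms, a chair, and every bond named so far is a side of that ring. How high is this saddle point?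

Energies are electronic, at B3LYP-D3(BJ)/def2-SVP; the barrier is counted from the complex of the two partners; each number in a solvent rests on single points at the gas-phase geometries and is set against the gas phase; 0.5 kcal/mol or less counts as about the same. The calculation gives a barrier of 10.5 kcal/mol in the gas phase. In acetonitrile the conductor-like model lowers the barrier by 0.7 kcal/mol and SMD lowers it by 0.7 kcal/mol. In toluene the conductor-like model lowers the barrier by 0.3 kcal/mol and SMD lowers it by 0.1 kcal/mol: both count as about the same as in the gas phase. Between the two solvents in the conductor-like model the barrier differs by 0.4 kcal/mol, which counts as about the same. The charges are IAO charges. As drawn, the labelled atoms are the boron B6, the methylene carbon C5, the alkene carbons C8 and C1, and the aldehyde carbon C3 and oxygen O7; at them C1-C3 and B6-O7 form, C5-B6 breaks, C8-C5 rises to a double bond, and C1-C8 and O7-C3 each drop to a single bond. The labelled atoms bear 0.22 e less charge, whatever its sign, at the transition state than at the reactant end of the path. Of every 100 steps computed alike whose labelled atoms bear over 0.10 e less charge, signs aside, at the transition state, acetonitrile in the conductor-like model lowers the barrier in 31, leaves it about the same in 36 and raises it in 33: this step is one of the 31 with the lower barrier; in SMD acetonitrile lowers this step's barrier.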